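`CC(=O)[CH:5]=[N+:2]=[N-:9].C[CH:1]=[S:3]`

The bonds of this step change in a ring of five reacting atoms at the saddle point, C5, N2, N9, C1 and S3, in the reaction `CC(=O)[CH:5]=[N+:2]=[N-:9].C[CH:1]=[S:3]>>CC(=O)[C@H:5]1[N:2]=[N:9][C@H:1](C)[S:3]1`. The step drawn here, read from left to right, is a 1,3-dipolar cycloaddition of a diazo compound to a thiocarbonyl group. The diazo compound `CC(=O)[CH:5]=[N+:2]=[N-:9]` carries one hydrogen and an acetyl group at C5; C5 is double-bonded to N2, which bears the formal positive charge, and the terminal N9 bears the formal negative charge. The thiocarbonyl partner `C[CH:1]=[S:3]` has a double bond between C1 and S3, and C1 carries one hydrogen and a methyl group. Two bonds form: C5-S3 and N9-C1. C5-N2 drops to a single bond, and S3-C1 drops to a single bond. In the new ring of the product `CC(=O)[C@H:5]1[N:2]=[N:9][C@H:1](C)[S:3]1`, S3 bridges C5 and C1, the double-bonded pair N2 and N9 bridges them too and carries no formal charge, and C5 and C1 are stereocentres. Both barriers count from the separated molecules, at B3LYP-D3(BJ)/def2-SVP in the gas phase, with geometries and harmonic frequencies of that level; in this class two molecules meet at the saddle point. Vibrations keep half a quantum each even at absolute zero: the zero-point energy; its change on the way to the saddle point goes into the barrier. This step's barrier: 4.8 kcal/mol in electronic energy, 6.3 kcal/mol with zero-point energy; the correction is +1.5 kcal/mol. 44 steps of the class are counted: their median correction is +1.4 kcal/mol, and four of five run from +1.0 kcal/mol to +1.8 kcal/mol; this step's correction lies inside that range. Adding 1.4 kcal/mol to the electronic barrier of each of these steps gave the one with zero-point energy to within 0.4 kcal/mol in at least four cases in five: the margin to keep. Here: 6.2 kcal/mol by the sum, 6.3 kcal/mol by the calculation: 0.1 kcal/mol apart, inside the margin.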